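`C/[CH:6]=[CH:1]/[CH2:3][O:5]/[CH:7]=[CH:4]\C1CCC1`

The methyl group sits on C6 and the cyclobutyl group on C4 of `C/[CH:6]=[CH:1]/[CH2:3][O:5]/[CH:7]=[CH:4]\C1CCC1`, and these are the two carbons that must join. C6 carries a double bond to C1, and the methyl group stands trans to C3 across it. C1 is bonded to the methylene carbon C3, and C3 to the ether oxygen O5. O5 is bonded to C7, and C7 carries a double bond to C4, with the cyclobutyl group cis to O5 across that bond. The four-membered ring stands on both sides as drawn and takes no part in the bonds that change.

What has to happen to these atoms? O5-C3 breaks and C4-C6 forms. C7-O5 rises to a double bond and C3-C1 rises to a double bond, while C4-C7 drops to a single bond and C1-C6 drops to a single bond. The whole change reads `C/[CH:6]=[CH:1]/[CH2:3][O:5]/[CH:7]=[CH:4]\C1CCC1>>C[C@H:6]([CH:1]=[CH2:3])[C@@H:4](C1CCC1)[CH:7]=[O:5]`. The product has an aldehyde group at C7 and a vinyl group on C6, and both C4 and C6 have become stereocentres.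

Where do the two paths part? They make and break the same bonds, and in both the reacting atoms form a ring of six atoms. The paths go by different names: one passes through a chair, the other through a boat. The chair path ends at `[CH2:3]=[CH:1][C@@H:6](C)[C@H:4]([CH:7]=[O:5])C1CCC1` and the boat path at `[CH2:3]=[CH:1][C@@H:6](C)[C@@H:4]([CH:7]=[O:5])C1CCC1`. These two diastereomers differ in their configuration at C4.

Which shape should have the lower barrier? The forecaster reasoned that the chair would stagger the two reacting termini. It thought that the boat would eclipse them. It argued, mistakenly, that the boat would also bring the methyl group and the cyclobutyl group into closer contact; with these double-bond geometries the two groups are gauche in a chair and farther apart in a boat, where each eclipses a hydrogen. The forecaster expected that the chair path would have the lower barrier. The forecaster judged that the gap would be the chair's intrinsic advantage plus, on that mistaken premise, an added increment from these two groups.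

Barriers are counted from the reactant at its lowest located minimum; unless something else is named they are given in electronic energy, in the gas phase, at ωB97M-V/def2-TZVP//B3LYP-D3(BJ)/def2-SVP. The blind forecast that the chair path would have the lower barrier holds: the barrier in electronic energy above the reactant at its lowest located minimum at ωB97M-V/def2-TZVP//B3LYP-D3(BJ)/def2-SVP in the gas phase on the chair path, 32.2 kcal/mol, is lower than that on the boat path, 35.8 kcal/mol. The blind forecast of 6.0 kcal/mol for the gap by which the chair path would lie below the other, both barriers taken in electronic energy above the reactant at its lowest located minimum at ωB97M-V/def2-TZVP//B3LYP-D3(BJ)/def2-SVP in the gas phase, came out 2.4 kcal/mol too large.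

What do the two barriers mean for the pair of paths? The chair path is favoured over the boat path, of the paths computed: the barrier in electronic energy above the reactant at its lowest located minimum at ωB97M-V/def2-TZVP//B3LYP-D3(BJ)/def2-SVP in the gas phase of the chair path lies 3.6 kcal/mol below that of the boat path.

The next question concerns the transition states themselves, and it needs a measure of bond change. The bond orders are of Wiberg's kind, in the IAO basis, at B3LYP-D3(BJ)/def2-SVP. The transition state is central in both paths, and the two paths are about the same in the mean share of their change in bond order that the two forming and breaking bonds have made, the share of its change in bond order that C4-C6 has made and the share of its change in bond order that O5-C3 has made, all at the transition state.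

Inside each transition state, which of the forming and breaking bonds has gone further? At the chair transition state, C4-C6 is less advanced than O5-C3. On the other path, O5-C3 is further along than C4-C6 at the boat transition state.

How evenly do the bond changes run at the two saddle points? The synchronicity at the chair transition state, 0.66, is larger than that at the boat transition state, 0.58.

What of the far ends of the two paths, the diastereomers themselves? The reaction energy in electronic energy between the separate, relaxed molecules of the two sides at ωB97M-V/def2-TZVP//B3LYP-D3(BJ)/def2-SVP in the gas phase on the boat path, -16.1 kcal/mol, and that on the chair path, -15.9 kcal/mol, are about the same.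

One question remains: how do the two barriers look at the level of the geometries? The barrier in electronic energy above the reactant at its lowest located minimum at B3LYP-D3(BJ)/def2-SVP in the gas phase on the chair path, 26.1 kcal/mol, is lower than that on the boat path, 29.1 kcal/mol.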